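`C[Se@@:8](=[O:7])[CH2:6]/[CH:9]=[CH:4]/c1ccccc1F`

Which number is the barrier of this step, when one saddle point can be quoted in several ways?

Start with the structures. Se8 carries a methyl group and the oxygen O7, and it is bonded to the methylene carbon C6. C6 is joined to C9, and C9 is doubly bonded to C4. C4 bears a phenyl ring with a fluorine in the ortho position.

The step as drawn is `C[Se@@:8](=[O:7])[CH2:6]/[CH:9]=[CH:4]/c1ccccc1F>>C[Se:8][O:7][C@@H:4](c1ccccc1F)[CH:9]=[CH2:6]`.

Across the arrow, C4-O7 forms and C6-Se8 breaks. C9-C6 rises to a double bond. C4-C9 drops to a single bond. Se8-O7 drops to a single bond. The reacting atoms form a ring of five atoms at the transition state.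

The step drawn here, read from left to right, is a [2,3]-sigmatropic rearrangement of an allylic sulfoxide or selenoxide (the Mislow-Evans type).

From the structures alone, one would expect this compact ring to make for an easy shift. The forecaster reasoned that the weak carbon-selenium bond and the labile bond to oxygen should help as well. The aryl ring should stabilise the positive character developing at C4 as the new bond forms. The forecaster judged that the ortho fluorine and the methyl on selenium would have only a minor effect. For the energy of the whole step, the forecaster reasoned that a strong carbon-oxygen bond would replace a weak carbon-selenium bond. That exchange should release energy. The lost conjugation of the alkene with the aryl ring and the new terminal alkene should give part of that back.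

Now the height of the climb. The level is ωB97M-V/def2-TZVP//B3LYP-D3(BJ)/def2-SVP in the gas phase and the energies are given in electronic energy, unless something else is named; a barrier is counted from the reactant at its lowest located minimum.

On that footing the calculation finds a 16.3 kcal/mol barrier in electronic energy above the reactant at its lowest located minimum at ωB97M-V/def2-TZVP//B3LYP-D3(BJ)/def2-SVP in the gas phase.

The blind forecast of 16.0 kcal/mol for the barrier in electronic energy above the reactant at its lowest located minimum at ωB97M-V/def2-TZVP//B3LYP-D3(BJ)/def2-SVP in the gas phase was 0.3 kcal/mol too low, which counts as a hit.

That is only the start of the list. The zero-point correction leaves a 15.7 kcal/mol barrier in electronic energy with zero-point energy above the reactant at its lowest located minimum at ωB97M-V/def2-TZVP//B3LYP-D3(BJ)/def2-SVP in the gas phase. For the enthalpy, the figure is a 15.4 kcal/mol barrier in enthalpy above the reactant at its lowest located minimum at ωB97M-V/def2-TZVP//B3LYP-D3(BJ)/def2-SVP in the gas phase. Harmonic treatment of the free energy yields a 16.6 kcal/mol barrier in free energy (harmonic, 1 atm) above the reactant at its lowest located minimum at ωB97M-V/def2-TZVP//B3LYP-D3(BJ)/def2-SVP in the gas phase. Treating the low modes after Grimme yields a 16.2 kcal/mol barrier in free energy (low modes after Grimme, 1 atm) above the reactant at its lowest located minimum at ωB97M-V/def2-TZVP//B3LYP-D3(BJ)/def2-SVP in the gas phase.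

One choice remains. The standard state of a free energy for a dissolved species is a concentration of a mole per litre of that species. In that standard state the harmonic treatment gives a 16.6 kcal/mol barrier in free energy (harmonic, 1 M) above the reactant at its lowest located minimum at ωB97M-V/def2-TZVP//B3LYP-D3(BJ)/def2-SVP in the gas phase. The Grimme treatment gives a 16.2 kcal/mol barrier in free energy (low modes after Grimme, 1 M) above the reactant at its lowest located minimum at ωB97M-V/def2-TZVP//B3LYP-D3(BJ)/def2-SVP in the gas phase.

So where does the step lead? The path ends with a reaction energy of -11.3 kcal/mol in electronic energy between the minima at the two ends of the path at ωB97M-V/def2-TZVP//B3LYP-D3(BJ)/def2-SVP in the gas phase. A second level yields a reaction energy of -11.9 kcal/mol in electronic energy between the minima at the two ends of the path at B3LYP-D3(BJ)/def2-SVP in the gas phase. The separate molecules show a reaction energy of -12.7 kcal/mol in electronic energy between the separate, relaxed molecules of the two sides at ωB97M-V/def2-TZVP//B3LYP-D3(BJ)/def2-SVP in the gas phase.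

The blind forecast of -8.0 kcal/mol for the reaction energy in electronic energy between the separate, relaxed molecules of the two sides at ωB97M-V/def2-TZVP//B3LYP-D3(BJ)/def2-SVP in the gas phase was 4.7 kcal/mol too high.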